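The frontier orbital energies of the two molecules open this case, and the molecules need names: partner A is `C[C:6](C)=[S+:9][O-:7]`, which bears C6, O7 and S9, and partner B is `[CH:2]#[C:3]CCOC`, which bears C2 and C3. The calculation places the HOMO of partner A at -6.4 eV at B3LYP-D3(BJ)/def2-SVP and the LUMO of partner A at -1.8 eV at B3LYP-D3(BJ)/def2-SVP. On the other molecule stand the HOMO of partner B at -7.0 eV at B3LYP-D3(BJ)/def2-SVP and the LUMO of partner B at 0.9 eV at B3LYP-D3(BJ)/def2-SVP.

The step joins them as drawn: `C[C:6](C)=[S+:9][O-:7].COCC[C:3]#[CH:2]>>COCC[C:3]1=[CH:2][C:6](C)(C)[S:9][O:7]1`. The step drawn here, read from left to right, is a 1,3-dipolar cycloaddition of a sulfine (a thiocarbonyl oxide) to an alkyne. Two bonds form, C6-C2 and O7-C3, and they close a five-membered ring of C3, C2, C6, S9 and O7. C6-S9 drops to a single bond and the triple bond C2-C3 becomes a double bond, while the formal charges on S9 and O7 are gone from the product. Next to the reacting atoms, C6 bears two methyl groups, C2 one hydrogen, and C3 a chain ending in a methoxy group. Several questions stand open: how far have the bonds come when the energy peaks, which partner gives electrons, what does shaping each partner cost, how high is the climb, and where does the step end?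

The optimised saddle point has lengths of 2.16 Å for C6-C2 and 2.26 Å for O7-C3 at the transition state. For comparison, the ring in the product has a C6-C2 distance of 1.51 Å at the product end of the path and an O7-C3 distance of 1.37 Å. Bond orders give a second measure of progress. Charges are IAO charges and bond orders are Wiberg bond orders in the IAO basis, at B3LYP-D3(BJ)/def2-SVP. How far has each new bond come? C6-C2 has covered 36% of the way to its product bond order at the transition state, and O7-C3 has covered 24% of the way to its product bond order. On average the two forming bonds stand at 30% of their change in bond order. Among the bonds already present, the structure has C6-S9 with a bond order of 1.27, C2-C3 with a bond order of 2.48 and S9-O7 with a bond order of 1.15. Along the path the bonds change in one stage, and the saddle point is early.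

Which partner gives electrons? The gap from the HOMO of partner A to the LUMO of partner B at B3LYP-D3(BJ)/def2-SVP, 7.3 eV, is larger than the gap from the HOMO of partner B to the LUMO of partner A at B3LYP-D3(BJ)/def2-SVP, 5.2 eV. At the saddle point, partner B has given up 0.05 e of charge at the transition state, and partner A has taken up 0.05 e of charge at the transition state.

Unless something else is named, barriers are counted from the complex of the two partners and given in electronic energy, in the gas phase, at M06-2X/def2-TZVP//B3LYP-D3(BJ)/def2-SVP. What does it cost to bend each partner into shape? The electronic distortion energy of partner B at B3LYP-D3(BJ)/def2-SVP in the gas phase, 10.4 kcal/mol, is smaller than that of partner A, 16.0 kcal/mol. How high is the climb? The calculation gives a barrier of 28.9 kcal/mol above the complex of the two partners, in electronic energy at M06-2X/def2-TZVP//B3LYP-D3(BJ)/def2-SVP in the gas phase. The step closes with a reaction energy of -43.2 kcal/mol between the minima at the two ends of the path, in electronic energy at M06-2X/def2-TZVP//B3LYP-D3(BJ)/def2-SVP in the gas phase.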